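What did the forecaster have in front of it, and what was withheld? It had the drawn structures, `C#C/[CH:3]=[CH:9]\[N:7](C)[NH2:2]` going to `C#C[CH2:3]/[CH:9]=[N+:7](/C)[NH-:2]`, the list of bonds that change, and the method and medium to be used. It had no energy, no distance and no bond order from the calculation.

The structures themselves say this. H2 sits on the terminal nitrogen N2. N2 is bonded to N7, which bears a methyl group and is bonded to C9. C9 is doubly bonded to C3, and C3 bears the ethynyl group. In the step, N2-H2 breaks and C3-H2 forms. The product is drawn with a positive formal charge on N7 and a negative one on N2. Counting H2, N2, N7, C9 and C3 gives a ring of five atoms at the transition state.

How did the forecaster get from there to numbers? The forecaster reasoned that a ring of this size would force the hydrogen along a bent route. It thought that carbon should be a poor place for a proton to land, and it expected the shift to be costly for that reason. The forecaster judged that the ethynyl group and the methyl group would help somewhat, but it thought that neither would alter the nature of the event. The forecaster assumed that the charge-separated product would lie above the neutral reactant with nothing around it to help. From that it expected a late transition state, and it expected the hydrogen to stand closer to carbon than to nitrogen there.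

The geometry comes before any energy. Where does H2 begin, and where does it end? The calculation gives an N2-H2 distance of 1.02 Å at the reactant end of the path and a C3-H2 distance of 1.10 Å at the product end of the path. Where is it at the saddle point? For the bond to carbon the calculation gives a C3-H2 distance of 1.43 Å at the transition state. On this length: the forecast of 1.36 Å for C3-H2 came out 0.07 Å too short, which counts as a hit. For the bond to nitrogen the calculation gives an N2-H2 distance of 1.37 Å. On this length: the forecast of 1.42 Å for N2-H2 came out 0.05 Å too long, which counts as a hit. Even so, the guess that the hydrogen would stand closer to carbon than to nitrogen does not hold.

Distances alone do not tell how much of each bond is left, and a second measure is needed. A word on terms: by bond order is meant the Wiberg bond order in the IAO basis, by charge the IAO charge, at B3LYP-D3(BJ)/def2-SVP. The calculation finds a bond order of 0.44 for C3-H2 at the transition state and a bond order of 0.46 for N2-H2. Set against the two ends of the path, C3-H2 has covered 48% of the way to its product bond order, and N2-H2 has covered 51% of the way to its product bond order. By the calculation, the two forming and breaking bonds have made 50% of their change in bond order on average. On the position of the saddle point: the blind forecast that the transition state would be late does not hold: this is a central transition state.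

What remains is the height of the climb, and here one has to know what is being counted and from where. The convention: what follows is electronic energy at ωB97M-V/def2-TZVP on geometries from B3LYP-D3(BJ)/def2-SVP in the gas phase wherever nothing else is named, with each barrier counted from the minimum at the reactant end of the path. The calculation gives a 44.2 kcal/mol barrier in electronic energy above the minimum at the reactant end of the path at ωB97M-V/def2-TZVP//B3LYP-D3(BJ)/def2-SVP in the gas phase. On the barrier: the blind forecast of 38.0 kcal/mol for the barrier in electronic energy above the minimum at the reactant end of the path at ωB97M-V/def2-TZVP//B3LYP-D3(BJ)/def2-SVP in the gas phase came out 6.2 kcal/mol too low.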